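Let us put the two molecules on the board. The azide `Clc1cccc([N:7]=[N+:2]=[N-:1])c1` is a chain of three nitrogens: N7 carries the aryl ring with its meta chlorine, N2 stands in the middle, and N1, the terminal nitrogen, carries no substituent. Opposite it we draw vinyl acetate `CC(=O)O[CH:6]=[CH2:5]`: C6 bears the acetoxy oxygen and one hydrogen, and C5 is a plain methylene end. Whichever way these two meet, a ring of five atoms results, with both carbons and all three nitrogens in it.

There are two ways to close it. Along the substituted carbon at terminal nitrogen path, drawn as `Clc1cccc([N:7]=[N+:2]=[N-:1])c1.CC(=O)O[CH:6]=[CH2:5]>>CC(=O)O[C@@H:6]1[N:1]=[N:2][N:7](c2cccc(Cl)c2)[CH2:5]1`, N7-C5 and N1-C6 form, and the product is `CC(=O)O[C@H]1CN(c2cccc(Cl)c2)N=N1`. Along the substituted carbon at substituted nitrogen path, drawn as `Clc1cccc([N:7]=[N+:2]=[N-:1])c1.CC(=O)O[CH:6]=[CH2:5]>>CC(=O)O[C@H:6]1[N:7](c2cccc(Cl)c2)[N:2]=[N:1][CH2:5]1`, N7-C6 and N1-C5 form, and the product is `CC(=O)O[C@@H:6]1[CH2:5][N:1]=[N:2][N:7]1c1cccc(Cl)c1`. On both paths C5-C6 drops to a single bond, and N7-N2 drops to a single bond as well. In the one product C6, with its acetoxy group, is bonded directly to N7, with its aryl ring; in the other, C6 is bonded to N1 and N7 is bonded to C5.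

From the structures one would expect the acetoxy oxygen to push electron density onto C5. One would also expect C6 to be able to carry partial positive charge. The forecaster reasoned that N7 could best hold developing negative charge through the aryl ring. It reasoned that joining C6 to N7 would pair these two centres well. It argued that the other arrangement would pair the polarities poorly. The forecaster expected that the substituted carbon at substituted nitrogen path would have the lower barrier. The forecaster judged that the margin would be clear.

Unless something else is named, an energy here is an electronic energy at ωB97M-V/def2-TZVP on geometries from B3LYP-D3(BJ)/def2-SVP in the gas phase and a barrier is counted from the separated molecules. The blind forecast that the substituted carbon at substituted nitrogen path would have the lower barrier holds: the barrier in electronic energy above the separated molecules at ωB97M-V/def2-TZVP//B3LYP-D3(BJ)/def2-SVP in the gas phase on the substituted carbon at terminal nitrogen path, 21.6 kcal/mol, is higher than that on the substituted carbon at substituted nitrogen path, 16.8 kcal/mol. The size of the gap comes next: the blind forecast of 4.0 kcal/mol for the gap by which the substituted carbon at substituted nitrogen path would lie below the other, both barriers taken in electronic energy above the separated molecules at ωB97M-V/def2-TZVP//B3LYP-D3(BJ)/def2-SVP in the gas phase, came out 0.8 kcal/mol too small, which counts as a hit. The barrier in electronic energy above the separated molecules at ωB97M-V/def2-TZVP//B3LYP-D3(BJ)/def2-SVP in the gas phase of the substituted carbon at substituted nitrogen path lies 4.8 kcal/mol below that of the substituted carbon at terminal nitrogen path. The substituted carbon at substituted nitrogen path is favoured over the substituted carbon at terminal nitrogen path, of the paths computed.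

Now we walk each path to its saddle point, where the reacting atoms form a ring of five atoms on both paths. For how far each bond has come, bond orders are Wiberg bond orders in the IAO basis, at B3LYP-D3(BJ)/def2-SVP. We begin with the pair N7-C5 and N1-C6: N7-C5 stands at 35% of its change in bond order at the transition state of the substituted carbon at terminal nitrogen path, and N1-C6 stands at 36% of its change in bond order. Now we turn to the rival saddle point and its pair: N7-C6 stands at 29% of its change in bond order at the transition state of the substituted carbon at substituted nitrogen path, and N1-C5 stands at 41% of its change in bond order.

How do the two saddle points compare on the mean? The mean share of their change in bond order that the two forming bonds have made at the transition state of the substituted carbon at terminal nitrogen path, 36%, and that at the transition state of the substituted carbon at substituted nitrogen path, 35%, are about the same. And how evenly do the two forming bonds move on each path? The synchronicity at the transition state of the substituted carbon at terminal nitrogen path, 0.98, is larger than that at the transition state of the substituted carbon at substituted nitrogen path, 0.82. Where on the path do the saddle points stand? The transition state is early in both paths.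

Next we look past each saddle point, at the two products. The reaction energy in electronic energy between the separate, relaxed molecules of the two sides at ωB97M-V/def2-TZVP//B3LYP-D3(BJ)/def2-SVP in the gas phase on the substituted carbon at substituted nitrogen path, -34.8 kcal/mol, is lower than that on the substituted carbon at terminal nitrogen path, -31.0 kcal/mol. We finish on the two barriers once more: the barrier in electronic energy above the separated molecules at B3LYP-D3(BJ)/def2-SVP in the gas phase on the substituted carbon at terminal nitrogen path, 15.5 kcal/mol, is higher than that on the substituted carbon at substituted nitrogen path, 10.4 kcal/mol.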